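`CC(C)(C)[C:5]([C+](C(F)(F)F)[CH:4]=[CH2:6])=[CH2:9]`

In the reacting cation, C5 carries a tert-butyl group and its neighbour, the carbon with the formal positive charge, carries a trifluoromethyl group: `CC(C)(C)[C:5]([C+](C(F)(F)F)[CH:4]=[CH2:6])=[CH2:9]>>CC(C)(C)[C:5]1=C(C(F)(F)F)[CH+:4][CH2:6][CH2:9]1`. As drawn, from left to right, this step is a 4 pi electrocyclic ring closure of a pentadienyl cation. The reactant `[CH2:6]=[CH:4][C+]([C:5](=[CH2:9])C(C)(C)C)C(F)(F)F` has a chain of five carbons, running C9, C5, the cationic carbon, C4, C6, with methylene ends at C9 and C6. C9 is double-bonded to C5, and C6 is double-bonded to C4. The cationic carbon stands at the middle of the chain and has no hydrogen; its three neighbours are C5, C4 and the carbon of the trifluoromethyl group. C4 bears one hydrogen and joins the middle of the chain to the vinyl end. C5 bears no hydrogen, and the quaternary carbon of the tert-butyl group is bonded directly to it. Both substituents thus stand on two of the three inner carbons of the chain, and each end of the chain bears two hydrogens and no substituent. The bond to be made joins these two ends: C6-C9 closes. One bond forms in this step and none breaks. C6-C4 drops to a single bond, and C5-C9 drops to a single bond. The product `CC(C)(C)[C:5]1=C(C(F)(F)F)[CH+:4][CH2:6][CH2:9]1` is a ring of five carbons with C6-C9 as its new bond; C6 and C9 are now methylene groups, a double bond joins the carbons bearing the tert-butyl and trifluoromethyl groups, and C4 bears one hydrogen and the formal positive charge. Both barriers are electronic energies in the gas phase, counted from the reactant at its lowest located minimum, on geometries from B3LYP-D3(BJ)/def2-SVP. This step's barrier is 1.5 kcal/mol at M06-2X/def2-TZVP and 0.5 kcal/mol at ωB97M-V/def2-TZVP: it moves by -1.0 kcal/mol. The class's own record, 188 steps computed alike: a median move of -1.2 kcal/mol, eight of ten from -1.7 kcal/mol to -0.8 kcal/mol: this step lies inside that span. Add the class's median to a barrier at M06-2X/def2-TZVP: in eight of ten or more of these steps the sum lay within 0.5 kcal/mol of the barrier at ωB97M-V/def2-TZVP; on a next step of the class allow for as much. On this step itself 1.5 kcal/mol with the median added gives 0.3 kcal/mol, 0.2 kcal/mol from the 0.5 kcal/mol at ωB97M-V/def2-TZVP: within that allowance; with nothing added the two barriers lie 1.0 kcal/mol apart; this step is one of the 188 steps counted.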